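`C[C:6]1=[CH:1][CH:9]=[CH:7]C1.C[N:4]=[O:2]`

Before any number is quoted, ask what it is a number of. Six atoms make up the ring in which the bonds change: C6, C1, C9 and C7 of the diene `C[C:6]1=[CH:1][CH:9]=[CH:7]C1`, and N4 and O2 of its partner `C[N:4]=[O:2]`. The drawn structures show what has to happen. C7-N4 forms and C6-O2 forms. C9-C1 rises to a double bond, while C7-C9, C1-C6 and N4-O2 each drop to a single bond. The product is the bicycle `CN1O[C@]2(C)C=C[C@H]1C2`, and the saddle point carries the shape word exo.

What does it cost to reach that saddle point? And a cost in what kind of energy, counted from where, and at which level? A convention has to come before the answer: energies are given in electronic energy at ωB97M-V/def2-TZVP//B3LYP-D3(BJ)/def2-SVP in the gas phase, unless something else is named, and a barrier is counted from the separated molecules. Under that convention the calculation finds a 19.4 kcal/mol barrier in electronic energy above the separated molecules at ωB97M-V/def2-TZVP//B3LYP-D3(BJ)/def2-SVP in the gas phase.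

What has to be known next is how the kind of energy matters. Zero-point energy is the vibrational energy that a molecule keeps even in its ground vibrational state. With it included, the same saddle point has a 21.7 kcal/mol barrier in electronic energy with zero-point energy above the separated molecules at ωB97M-V/def2-TZVP//B3LYP-D3(BJ)/def2-SVP in the gas phase. Thermal terms come next, and they lead to a 20.7 kcal/mol barrier in enthalpy above the separated molecules at ωB97M-V/def2-TZVP//B3LYP-D3(BJ)/def2-SVP in the gas phase. How far does the free energy move the figure? The reply is that going from electronic energy to free energy (harmonic, 1 atm) at B3LYP-D3(BJ)/def2-SVP in the gas phase raises the barrier, counted from the separated molecules, by 14.9 kcal/mol. For the saddle point this means a 34.3 kcal/mol barrier in free energy (harmonic, 1 atm) above the separated molecules at ωB97M-V/def2-TZVP//B3LYP-D3(BJ)/def2-SVP in the gas phase. Does the treatment of the low modes matter? Handled the other way, they leave a 34.5 kcal/mol barrier in free energy (low modes after Grimme, 1 atm) above the separated molecules at ωB97M-V/def2-TZVP//B3LYP-D3(BJ)/def2-SVP in the gas phase. Does the standard state matter? With the other standard state the computed value is a 32.6 kcal/mol barrier in free energy (low modes after Grimme, 1 M) above the separated molecules at ωB97M-V/def2-TZVP//B3LYP-D3(BJ)/def2-SVP in the gas phase.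

What does the level of theory do while the geometries stay as they are? Side by side, on the geometries optimised at B3LYP-D3(BJ)/def2-SVP, the saddle point's and those of the minima on both sides, the barrier in electronic energy above the separated molecules in the gas phase comes to 11.3 kcal/mol at B3LYP-D3(BJ)/def2-SVP, 15.1 kcal/mol at B3LYP-D3(BJ)/def2-TZVP, 17.9 kcal/mol at M06-2X/6-311+G(d,p), 10.0 kcal/mol at PBE0-D3(BJ)/def2-SVP and 19.4 kcal/mol at ωB97M-V/def2-TZVP. Against the geometry's own level, in electronic energy in the gas phase, the change from B3LYP-D3(BJ)/def2-SVP to B3LYP-D3(BJ)/def2-TZVP//B3LYP-D3(BJ)/def2-SVP raises the barrier, counted from the separated molecules, by 3.8 kcal/mol. With another functional, in electronic energy in the gas phase, the change from B3LYP-D3(BJ)/def2-SVP to M06-2X/6-311+G(d,p)//B3LYP-D3(BJ)/def2-SVP raises the barrier, counted from the separated molecules, by 6.6 kcal/mol. For a third, in electronic energy in the gas phase, the change from B3LYP-D3(BJ)/def2-SVP to PBE0-D3(BJ)/def2-SVP//B3LYP-D3(BJ)/def2-SVP lowers the barrier, counted from the separated molecules, by 1.3 kcal/mol.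

What does a surrounding medium do? For one model of acetonitrile, going from the gas phase to the SMD (solvation model based on density) continuum model of acetonitrile at B3LYP-D3(BJ)/def2-SVP, in electronic energy, moves the barrier, counted from the separated molecules, by 0.3 kcal/mol, which counts as about the same. For toluene in that model, going from the gas phase to the SMD (solvation model based on density) continuum model of toluene at B3LYP-D3(BJ)/def2-SVP, in electronic energy, moves the barrier, counted from the separated molecules, by 0.4 kcal/mol, which counts as about the same.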